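Read off the structures as drawn, this step, `C[C@H:7](O)[C:5](=O)[N:9]=[C:6](N)N>>C[C@H:7](O)[C:6](N)(N)[N:9]=[C:5]=O`, has a methyl group, a hydroxyl group and a hydrogen on the stereocentre C7, and C7 stands next to the carbonyl carbon C5. The steps of its class are taken from two public data sets and computed anew: those in which the same pattern of bonds between the same elements forms, breaks and changes in order.

The reactant is an open chain with no ring. C5 bears the carbonyl oxygen and is joined by a single bond to N9. N9 is joined by a double bond to C6, and C6 carries two amino groups. The path from C7 to C6 in the reactant runs through C5 and N9, and N9 is the one atom bonded to both C5 and C6.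

The step carries C7, with its methyl group, hydroxyl group and hydrogen, from C5 to C6. The C7-C5 bond breaks and the C7-C6 bond forms. In the same step the C5-N9 bond rises to a double bond and the C6-N9 bond drops to a single bond. At the saddle point the reacting atoms C5, N9, C6 and C7 form a ring of four atoms.

New in the product, `C[C@H:7](O)[C:6](N)(N)[N:9]=[C:5]=O`, are the C7-C6 bond and an isocyanate group: C5 now bears oxygen and N9, each through a double bond, and C6 bears C7, N9 and two amino groups, each through a single bond. The stereocentre at C7 is drawn with the same sense on both sides, with C6 standing where C5 stood.

Barriers from the minimum at the reactant end of the path, in electronic energy, in the gas phase, on geometries optimised at B3LYP-D3(BJ)/def2-SVP. 63.2 kcal/mol at B3LYP/def2-SVP, 61.0 kcal/mol at B3LYP-D3(BJ)/def2-SVP: this step's barrier moves by -2.2 kcal/mol between the two. The class's own record, 135 steps computed alike: a median move of -0.6 kcal/mol, eight of ten from -1.4 kcal/mol to +0.3 kcal/mol: this step lies under the lower end of that span. In eight of ten or more of these steps the class's median, added to the barrier at B3LYP/def2-SVP, gave the barrier at B3LYP-D3(BJ)/def2-SVP to within 0.9 kcal/mol: on a next step of the class computed alike allow for that much. For this step the sum did not come within the allowance: 62.6 kcal/mol, 1.6 kcal/mol from its barrier at B3LYP-D3(BJ)/def2-SVP; without the median added the miss is 2.2 kcal/mol; this step is itself among the 135 steps counted.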